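Let us put the two reactants side by side and read what is drawn. The hydroxy member is `[H]/N=[C:2](/[C:6](O)=[CH:9]\C)[N:1](C)C`, the amino member is `[H]/N=[C:2](/[C:6](N)=[CH:9]\C)[N:1](C)C`. In both, N1 is the nitrogen of a dimethylamino group and is bonded to C2, which also bears the imine nitrogen. C2 is bonded to C6, and C6 is doubly bonded to C9, which bears a methyl group and a hydrogen. The one thing we change is the group on C6: hydroxy in one member, amino in the other. C6 itself keeps all its neighbours, and it is bonded to both carbons that trade the nitrogen. For the hydroxy member the whole step is `[H]/N=[C:2](/[C:6](O)=[CH:9]\C)[N:1](C)C>>C[CH:9]([C:6](O)=[C:2]=N)[N:1](C)C`. Between reactant and product N1-C9 forms and N1-C2 breaks, and the reacting atoms N1, C2, C6 and C9 make a ring of four atoms at the saddle point.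

What would one say from the drawings alone? The forecaster reasoned that the group on C6 would act mainly through the pi system. It reasoned that a strong pi donor would push electron density onto C9 and should leave that carbon reluctant to take the incoming nitrogen. It mistakenly thought that such a donor would also stabilise the reactant through conjugation with the imine at C2, which the twisted frame at the saddle point was expected to keep only in part; in fact a donor on C6 is only cross-conjugated with the imine, and its lone pair cannot spread into that group. The forecaster judged the amino group to be the stronger donor of the two. It also expected the hydroxy hydrogen to offer a stabilising contact to a nitrogen as the bridge forms.

Now we need energies, and here energies are given in electronic energy at B3LYP-D3/TZVP in the gas phase, unless something else is named, and a barrier is counted from the reactant as the data set optimised it on its own. The energies are the RGD1 data set's own, at B3LYP-D3/TZVP; the set assigned each saddle point to its reaction with a trained classifier and reports no path followed from any of them at a DFT level; bond orders and charges are ours, at B3LYP-D3(BJ)/def2-SVP on the data set's geometries. On the two barriers: the blind forecast that the hydroxy member would have the lower barrier does not hold: the barrier in electronic energy at B3LYP-D3/TZVP in the gas phase (above the reactant as the data set optimised it on its own) for the amino member, 63.2 kcal/mol, is lower than that for the hydroxy member, 64.5 kcal/mol. Set one against the other, the barrier in electronic energy at B3LYP-D3/TZVP in the gas phase (above the reactant as the data set optimised it on its own) of the hydroxy member lies 1.3 kcal/mol above that of the amino member. On the size of the gap: the blind forecast of 3.0 kcal/mol for the gap by which the hydroxy member would lie below the other, both barriers taken in electronic energy at B3LYP-D3/TZVP in the gas phase (above the reactant as the data set optimised it on its own), came out 4.3 kcal/mol too large.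

Next we look at each saddle point, one bond at a time. The new bond sits at C9, next to the varied group. For the hydroxy member the calculation finds that N1-C9 at the transition state of the hydroxy member, 1.90 Å, is longer than N1-C2, 1.53 Å. For the amino member, N1-C9 at the transition state of the amino member, 1.90 Å, is longer than N1-C2, 1.53 Å. For how far each bond has changed, by bond order is meant the Wiberg bond order in the IAO basis, at B3LYP-D3(BJ)/def2-SVP on the data set's geometries. In the hydroxy case, at the transition state of the hydroxy member, N1-C2 is less advanced than N1-C9, and in the amino case, at the transition state of the amino member, N1-C2 is less advanced than N1-C9. Setting the two saddle points side by side, the calculation finds that the two members are about the same in the N1-C9 distance, the N1-C2 distance, the mean share of their change in bond order that the two forming and breaking bonds have made and the synchronicity, all at the transition state. What remains is the product side, where the calculation finds that the reaction energy in electronic energy at B3LYP-D3/TZVP in the gas phase (between the molecules of the two sides, each as the data set optimised it on its own) for the hydroxy member, 27.0 kcal/mol, is higher than that for the amino member, 24.9 kcal/mol.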